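Start where nothing has yet changed, and take stock of what is drawn. One molecule is the azide `COc1ccc([N:4]=[N+:3]=[N-:6])cc1`: a benzene ring that bears a methoxy group at one end and a chain of three nitrogen atoms at the other. N4 is the nitrogen bonded to the ring, N3 is the middle one with the formal positive charge, N6 is the terminal one with the formal negative charge. The other molecule is `C/[CH:9]=[CH:1]/C=O`, in which C9 carries the methyl group and C1 carries the aldehyde group.

What has to happen to reach `COc1ccc([N:4]2[N:3]=[N:6][C@@H:1](C=O)[C@@H:9]2C)cc1`? Two bonds form: N4-C9 is a new bond and N6-C1 is a new bond. With these the atoms N4, N3, N6, C1 and C9 make up a ring of five in the product. C9-C1 drops to a single bond, and so does N4-N3. At the transition state the reacting atoms form a ring of five atoms, and the aldehyde's carbonyl group is s-cis to the reacting C9-C1 double bond.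

A drawing does not say how any of this unfolds, so the questions have to be put plainly. Does the path run through one stage or through several? Where on it does the transition state lie? How long are the two new bonds on the way up, and how long on the way down? How high is the barrier?

Two conventions are needed to make the answers readable. For the bonds, bond orders are Wiberg bond orders in the IAO basis. For the energies, unless something else is named, an energy here is an electronic energy at B3LYP-D3(BJ)/def2-SVP in the gas phase, and a barrier is counted from the complex of the two partners.

The number of stages comes from following the computed path from end to end: the path has a single stage.

Now look at the two gaps, nitrogen to carbon, at a point on the way up. In the calculation, 25% into the stretch of the path in which the bonds change, the electronic energy at B3LYP-D3(BJ)/def2-SVP in the gas phase stands at 14.7 kcal/mol above the complex of the two partners; N4-C9 is 2.21 Å long (bond order 0.20), N6-C1 is 2.46 Å long (0.12).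

The next thing to know is where the top is. On that, the transition state comes at 44% of the stretch of the path in which the bonds change. How is such a position to be judged? By the calculation's own measure, judged by how far the bond changes have come, the transition state is early.

What of each new bond by itself? For the bond at the ring-bound nitrogen, N4-C9 reaches half of its change at 48% of the stretch of the path in which the bonds change. For the bond at the terminal nitrogen, N6-C1 reaches half of its change at 60% of that stretch.

Beyond the top the same two distances and their bond orders are again the things to inspect, now with the energy on the product side of the hill. There, 76% into the stretch of the path in which the bonds change, the electronic energy at B3LYP-D3(BJ)/def2-SVP in the gas phase stands at 5.7 kcal/mol above the complex of the two partners; N4-C9 is 1.62 Å long (bond order 0.82), N6-C1 is 1.94 Å long (0.66).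

That leaves the height, and a sceptic asks for it from two methods on the same geometry. The path's own top corresponds to an 18.1 kcal/mol barrier in electronic energy above the complex of the two partners at B3LYP-D3(BJ)/def2-SVP in the gas phase. The second method yields a 20.8 kcal/mol barrier in electronic energy above the complex of the two partners at ωB97M-V/def2-TZVP//B3LYP-D3(BJ)/def2-SVP in the gas phase.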